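`C=C/[CH:2]=[N+:5](/C)[O-:7].C/[CH:9]=[CH:6]/C(F)(F)F`

You have two bonds to make here, C2-C9 and O7-C6: `C=C/[CH:2]=[N+:5](/C)[O-:7].C/[CH:9]=[CH:6]/C(F)(F)F>>C=C[C@H:2]1[N:5](C)[O:7][C@H:6](C(F)(F)F)[C@H:9]1C`. As drawn, from left to right, this step is a 1,3-dipolar cycloaddition of a nitrone to an alkene. What else changes in the drawing? C2-N5 drops to a single bond, and C9-C6 drops to a single bond. Now look at each molecule. The nitrone is a chain of C2, N5 and O7: C2 carries a hydrogen and a vinyl group, N5 carries a methyl group and the formal positive charge, and O7 carries the formal negative charge. The alkene has C9 and C6 as its two carbons, with a methyl group on C9 and a trifluoromethyl group on C6, drawn trans across the double bond. What do you get from them? A saturated five-membered ring runs C2, N5, O7, C6, C9, with N5 and O7 neutral as drawn. C2, C6 and C9 are stereocentres in the product, each with one hydrogen. At the saddle point the five reacting atoms form a ring, and that transition state is the exo one, with methyl as the reference group. Every barrier is taken from the separated molecules; the structures are the gas-phase ones throughout, and a solvent model is laid on them in single-point calculations; the barriers told here are electronic energies, all at B3LYP-D3(BJ)/def2-SVP. For this step the calculation gives a barrier of 12.1 kcal/mol in the gas phase and of 15.5 kcal/mol in a conductor-like polarizable continuum model of acetonitrile, a shift of +3.4 kcal/mol with the change of medium. In the class as counted, 489 steps, the median shift of the barrier is +3.0 kcal/mol; eight of ten lie between +1.6 kcal/mol and +4.4 kcal/mol; this step is one of the counted; it lies within that span. Where a further step of this class comes in, the estimate of the barrier in the conductor-like model of acetonitrile is the value in the gas phase plus 3.0 kcal/mol, in most cases within 1.4 kcal/mol (so far does the span reach from its median); no error of a continuum model is in that margin, only the spread of the shift. With this step's own numbers the rule reads 12.1 kcal/mol plus 3.0 kcal/mol, or 15.1 kcal/mol; the calculation in the conductor-like model of acetonitrile gives 15.5 kcal/mol, so that 0.4 kcal/mol lies between the two, inside the margin; the barrier in the gas phase, left as it is, lies 3.4 kcal/mol from the value computed in the conductor-like model of acetonitrile.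

How often such an estimate holds was counted on some computed cases of the class; for further cases it may hold less often.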